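In `Brc1ccc([C@@H:6]2[CH:7]=[CH:5][O:9]2)cc1>>Brc1ccc(/[CH:6]=[CH:7]/[CH:5]=[O:9])cc1`, the bromophenyl group sits on C6, with its bromine para to the point of attachment. C6 also carries one hydrogen and is bonded to O9 and C7. C5 and C7 carry one hydrogen each and are joined by the double bond of the reactant. O9 links C5 back to C6. The reactant therefore holds a four-membered ring of three carbons and one oxygen, and the bromophenyl group is the only substituent on it.

On the right of the arrow the ring is gone. O9-C6 breaks. O9-C5 rises to a double bond, C7-C6 rises to a double bond, and C5-C7 drops to a single bond.

As drawn, from left to right, this step is a four-electron ring opening of a 2H-oxete.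

How high is the saddle point between these two structures? The level is ωB97M-V/def2-TZVP//B3LYP-D3(BJ)/def2-SVP in the gas phase and the energies are given in electronic energy, unless something else is named; a barrier is counted from the reactant at its lowest located minimum. For this step the calculation has a barrier of 20.9 kcal/mol in electronic energy above the reactant at its lowest located minimum at ωB97M-V/def2-TZVP//B3LYP-D3(BJ)/def2-SVP in the gas phase.

From where else can that height be counted? Only one molecule stands on the left of the arrow, so there are two partners to neither separate nor join. The path does have a minimum of its own at its reactant end, and this gives a second starting point. The count from there comes to a barrier of 20.9 kcal/mol in electronic energy above the minimum at the reactant end of the path at ωB97M-V/def2-TZVP//B3LYP-D3(BJ)/def2-SVP in the gas phase.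

What do other levels give on the same geometries? In the calculation, with the saddle point and the minima on both sides kept as optimised at B3LYP-D3(BJ)/def2-SVP, the barrier in electronic energy above the reactant at its lowest located minimum in the gas phase comes to 16.5 kcal/mol at B3LYP-D3(BJ)/def2-SVP, 24.5 kcal/mol at M06-2X/6-31G(d), 20.5 kcal/mol at ωB97X-D/def2-TZVP and 20.9 kcal/mol at ωB97M-V/def2-TZVP.

How far does each shift from the level of the geometries? In these computed numbers, set against B3LYP-D3(BJ)/def2-SVP, M06-2X/6-31G(d)//B3LYP-D3(BJ)/def2-SVP raises the barrier, counted from the reactant at its lowest located minimum, by 8.0 kcal/mol, both in electronic energy in the gas phase. The second comparison runs like this: set against B3LYP-D3(BJ)/def2-SVP, ωB97X-D/def2-TZVP//B3LYP-D3(BJ)/def2-SVP raises the barrier, counted from the reactant at its lowest located minimum, by 4.0 kcal/mol, both in electronic energy in the gas phase.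

What happens to the barrier once a continuum surrounds the molecule? Four cases are at hand. In the first, going from the gas phase to a conductor-like polarizable continuum model of acetonitrile at B3LYP-D3(BJ)/def2-SVP, in electronic energy, lowers the barrier, counted from the reactant at its lowest located minimum, by 1.4 kcal/mol. In the second, going from the gas phase to the SMD (solvation model based on density) continuum model of acetonitrile at B3LYP-D3(BJ)/def2-SVP, in electronic energy, moves the barrier, counted from the reactant at its lowest located minimum, by 0.9 kcal/mol, which counts as about the same. In the third, going from the gas phase to a conductor-like polarizable continuum model of toluene at B3LYP-D3(BJ)/def2-SVP, in electronic energy, moves the barrier, counted from the reactant at its lowest located minimum, by 0.7 kcal/mol, which counts as about the same. In the fourth, going from the gas phase to the SMD (solvation model based on density) continuum model of toluene at B3LYP-D3(BJ)/def2-SVP, in electronic energy, moves the barrier, counted from the reactant at its lowest located minimum, by 0.5 kcal/mol, which counts as about the same.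

Where does the step lead, once the open chain is reached?

The step has a -26.8 kcal/mol reaction energy in electronic energy between the minima at the two ends of the path at ωB97M-V/def2-TZVP//B3LYP-D3(BJ)/def2-SVP in the gas phase.

The same path has a -33.2 kcal/mol reaction energy in electronic energy between the minima at the two ends of the path at B3LYP-D3(BJ)/def2-SVP in the gas phase.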